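As drawn in `FC(F)(F)c1ccc([C:2]2=[C:5](Cl)[CH2:7][C:9](=[O:3])[CH2:8]2)cc1>>[O+:3]#[C-:9].FC(F)(F)c1ccc([C:2]([C:5](Cl)=[CH2:7])=[CH2:8])cc1`, the ketone carbon C9 carries O3 and has the methylene groups C7 and C8 as its ring neighbours; C7 is joined to C5, which bears chlorine, and C8 is joined to C2, which bears a para-(trifluoromethyl)phenyl group. As drawn, from left to right, this step is a cheletropic loss of carbon monoxide from a cyclic ketone to a diene.

The reactant is one molecule with a five-membered ring made of carbon atoms alone, and that ring holds one carbon-carbon double bond besides the ketone group. This double bond is C5-C2, and neither of its carbons carries hydrogen. The substituents on its two carbons differ, so C7 and C8 are inequivalent as drawn, and C7-C9 and C8-C9 are two different bonds. The product side has two separate molecules. One is carbon monoxide, `[C-:9]#[O+:3]`, made up of C9 and O3, with a positive formal charge on O3 and a negative one on C9. The other is the open-chain diene `[CH2:7]=[C:5](Cl)[C:2](=[CH2:8])c1ccc(C(F)(F)F)cc1`, whose four-carbon chain runs C7, C5, C2, C8, with the two methylene groups at its ends. Two bonds break, C7-C9 and C8-C9, and the ring is gone. C7-C5 rises to a double bond, C2-C8 rises to a double bond, and C5-C2 drops to a single bond. The drawn double bond C9-O3 is a triple bond on the product side. In the diene, the chlorine stands on a carbon of the C7-C5 double bond, and the aryl ring stands on a carbon of the C2-C8 double bond.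

Both levels are run on one set of geometries, from B3LYP-D3(BJ)/def2-SVP; electronic energies in the gas phase are used throughout; by reaction energy is meant the difference between the separate, relaxed molecules of the two sides. At B3LYP-D3(BJ)/def2-SVP this step's reaction energy is 32.5 kcal/mol; at ωB97M-V/def2-TZVP it is 25.5 kcal/mol; the shift is -7.0 kcal/mol. For this class (454 counted steps), the shift has a median of -4.6 kcal/mol, eight of ten from -6.5 kcal/mol to -3.4 kcal/mol; this step, one of those counted, lies under that span. On a further step of the class, the class's rule gives its reaction energy at ωB97M-V/def2-TZVP as the one at B3LYP-D3(BJ)/def2-SVP less 4.6 kcal/mol, with a margin of 1.9 kcal/mol, as far as that span reaches from the median; the margin is on the shift between the two levels alone, not on how accurate either level is. Worked on this step, 32.5 kcal/mol less 4.6 kcal/mol makes 27.9 kcal/mol, against 25.5 kcal/mol at ωB97M-V/def2-TZVP; 2.4 kcal/mol apart, outside the margin.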